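Bonds to track in `C[C:2](=[CH2:3])[C:5](=[OH+])/[CH:6]=[CH:9]/C(F)(F)F>>C[C+:2]1[CH2:3][C@@H:9](C(F)(F)F)[CH:6]=[C:5]1O`: C3-C9 forms, and no bond breaks. That single new bond joins the two ends of the chain. The product has a five-membered ring. Reading the drawing around that ring, C3-C2 drops to a single bond, C6-C9 drops to a single bond, and C5-C6 rises to a double bond; outside the ring, the bond from C5 to oxygen drops to a single bond. The step drawn here, read from left to right, is a Nazarov cyclisation.

Now the neighbours. C3 is a bare methylene end attached to C2, and C2 also carries a methyl group. C9 carries the trifluoromethyl group and one hydrogen. C5 holds the protonated oxygen. The formal positive charge stands on that oxygen in the reactant and on C2 in the product.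

Open questions for myself. What charge do the two ends of the new bond carry, and does it shift on the way in? How long is C3-C9 at the saddle point, and how far has it come? What are the other three ring bonds named above doing at that moment?

Bond orders are Wiberg bond orders in the IAO basis and charges are IAO charges, at B3LYP-D3(BJ)/def2-SVP. For the ends of the new bond, the calculation has C3 with a charge of -0.15 e at the reactant end of the path and C9 with a charge of -0.07 e. At the saddle point the same two atoms show C3 with a charge of -0.18 e at the transition state and C9 with a charge of -0.08 e.

The optimised saddle point has C3-C9 at 2.21 Å, to set beside C3-C9 at 1.54 Å at the product end of the path. Its bond order gives C3-C9 with a bond order of 0.37 at the transition state. C3-C9 has made 35% of its change in bond order. The other three named ring bonds stand as C5-C6 with a bond order of 1.34, C3-C2 with a bond order of 1.46 and C6-C9 with a bond order of 1.45. The transition state is early, and the path has a single stage.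

Last, how high is the climb, and where does the step end? For the energies, unless something else is named, an energy here is an electronic energy at PBE0-D3(BJ)/def2-TZVP on geometries from B3LYP-D3(BJ)/def2-SVP in the gas phase, and a barrier is counted from the minimum at the reactant end of the path. The climb comes out as a barrier of 13.0 kcal/mol in electronic energy above the minimum at the reactant end of the path at PBE0-D3(BJ)/def2-TZVP//B3LYP-D3(BJ)/def2-SVP in the gas phase. The step closes with a reaction energy in electronic energy between the minima at the two ends of the path at PBE0-D3(BJ)/def2-TZVP//B3LYP-D3(BJ)/def2-SVP in the gas phase that comes to -19.9 kcal/mol.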